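`N#C[C@@H:3]1[NH:6][C@@H:2]1[C:8]#[CH:1]`

Take the two bonds to be made and broken, C1-C3 and C2-C3, and read them off the reaction as drawn: `N#C[C@@H:3]1[NH:6][C@@H:2]1[C:8]#[CH:1]>>N#C[C@H:3]1[CH:1]=[C:8]=[CH:2][NH:6]1`. Its class: steps of two public data sets, computed anew, in which bonds between the same elements form, break and change their order in the same pattern.

What is the reactant? It is an aziridine, a ring of three atoms made up of C2, C3 and N6, and N6 carries one hydrogen. Each ring carbon carries one hydrogen and one substituent. C3 bears a cyano group. C2 bears an ethynyl group: C8 is bonded to C2 and joined by a triple bond to the terminal carbon C1, which carries a hydrogen. Both ring carbons are stereocentres as drawn.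

Where does the change lie? C1-C3 forms, and that links the terminal alkyne carbon to the ring carbon with the cyano group. C2-C3 breaks, so the ring of three atoms opens at its carbon-carbon bond. What happens at the nitrogen? N6 keeps both of its neighbours, and C2-N6 is drawn as a single bond on both sides. C1-C8 is a triple bond in the reactant and a double bond in the product. Does any hydrogen move? No: C1, C2, C3 and N6 each carry one hydrogen on both sides of the arrow, and the cyano group stays on C3.

What do you have in the product? You have a new ring of five atoms, N6, C2, C8, C1 and C3, and it holds a chain of three carbons, C1, C8 and C2, linked by two double bonds.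

Electronic energies in the gas phase, barriers from the minimum at the reactant end of the path; both levels on geometries from B3LYP-D3(BJ)/def2-SVP. This step's barrier is 76.8 kcal/mol at B3LYP/def2-SVP and 75.9 kcal/mol at B3LYP-D3(BJ)/def2-SVP: it moves by -0.9 kcal/mol. Among the 32 steps of its class computed alike the median move is -0.9 kcal/mol; between -1.7 kcal/mol and -0.5 kcal/mol lie eight of ten: this step lies inside that span. A next step of this class computed alike: its barrier at B3LYP/def2-SVP plus the class's median, give or take 0.8 kcal/mol, is what to expect at B3LYP-D3(BJ)/def2-SVP: it held in eight of ten or more of these steps. For this step the sum is 75.9 kcal/mol and the barrier at B3LYP-D3(BJ)/def2-SVP 75.9 kcal/mol: 0.0 kcal/mol apart, within the allowance; without the median added the miss is 0.9 kcal/mol; this step is one of the 32 steps counted.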